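The question is how high the barrier of `CC[C:9]#[N+:4][CH2-:1].CC(C)(C)[C:8]#[CH:6]>>CC[C:9]1=[N:4][CH2:1][CH:6]=[C:8]1C(C)(C)C` stands and what its transition state looks like. The forecaster could see the drawn structures and the bonds that change, and it could see no number of the calculation. The drawn product holds a five-membered ring with one nitrogen atom. In that ring a double bond joins C6 to C8. Two new bonds form, C1-C6 and C9-C8. The ethyl group stands on C9 and the tert-butyl group on C8.

The step drawn here, read from left to right, is a 1,3-dipolar cycloaddition of a nitrile ylide to an alkyne.

Partner A is `[CH2-:1][N+:4]#[C:9]CC`, which bears C1, N4 and C9, and partner B is `[CH:6]#[C:8]C(C)(C)C`, which bears C6 and C8.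

The forecaster reasoned that partner A was among the most reactive dipoles. It reasoned that the electronic barrier for adding to a simple alkyne should be small. The forecaster expected the free-energy cost to come mainly from bringing two molecules together and freezing their motion. The forecaster judged the height of the barrier from these two contributions.

For the lengths, the forecaster reasoned that C1 carried the largest orbital coefficient of the dipole and was its nucleophilic end, which is probably mistaken, since in a simple nitrile ylide that end is usually the nitrile carbon, here C9. The forecaster thought that C6 was the more electrophilic end of the alkyne and the less hindered one. For these reasons C1-C6 should be the shorter forming bond at the transition state. The forecaster argued that C9 was still nearly linear and would have to bend out of that line. It reasoned that repulsion between the ethyl group and the tert-butyl group would also act at this end. C9-C8 was therefore expected to stay long.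

The forecaster reasoned that a reactive dipole and the large energy release from two new sigma bonds would bring the transition state early. It pictured both forming bonds still long and both fragments only slightly distorted.

Now to the calculation, and first to the energy. The level is M06-2X/def2-TZVP//B3LYP-D3(BJ)/def2-SVP in the gas phase, the energies are given in free energy (harmonic, 1 atm) and a barrier is counted from the separated molecules, unless something else is named. For the climb to the saddle point, the barrier in free energy (harmonic, 1 atm) above the separated molecules in the gas phase, always with the saddle point and the minima on both sides as optimised at B3LYP-D3(BJ)/def2-SVP, comes to 18.2 kcal/mol at B3LYP-D3(BJ)/def2-SVP, 16.3 kcal/mol at B3LYP-D3(BJ)/6-31G(d), 20.8 kcal/mol at ωB97X-D/6-311+G(d,p), 20.2 kcal/mol at ωB97X-D/def2-SVP and 21.1 kcal/mol at M06-2X/def2-TZVP. The blind forecast of 17.0 kcal/mol for the barrier in free energy (harmonic, 1 atm) above the separated molecules at M06-2X/def2-TZVP//B3LYP-D3(BJ)/def2-SVP in the gas phase proved 4.1 kcal/mol too low. Beyond the saddle point lies the product, with a reaction energy that comes to -69.7 kcal/mol between the separate, relaxed molecules of the two sides, in free energy (harmonic, 1 atm) at M06-2X/def2-TZVP//B3LYP-D3(BJ)/def2-SVP in the gas phase. The path has a single stage.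

The geometry of the saddle point comes next, starting at the carbon atom bearing the ethyl group. The optimised structure has a C9-C8 distance of 2.56 Å at the transition state. The forecast of 2.65 Å for C9-C8 proved 0.09 Å too long, which counts as a hit. At the other end of the dipole, the calculation has a C1-C6 distance of 2.41 Å. The forecast of 2.20 Å for C1-C6 proved 0.21 Å too short. The finished ring has a C9-C8 distance of 1.50 Å at the product end of the path and a C1-C6 distance of 1.50 Å.

The frontier orbitals of the separate partners come into the answer as well. The calculation sets the HOMO of partner A at -5.3 eV at B3LYP-D3(BJ)/def2-SVP and the HOMO of partner B at -7.3 eV at B3LYP-D3(BJ)/def2-SVP. The gap from the HOMO of partner A to the LUMO of partner B at B3LYP-D3(BJ)/def2-SVP, 6.6 eV, is smaller than the gap from the HOMO of partner B to the LUMO of partner A at B3LYP-D3(BJ)/def2-SVP, 7.2 eV.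

How far have the bonds come at the saddle point? Charges are IAO charges and bond orders are Wiberg bond orders in the IAO basis, at B3LYP-D3(BJ)/def2-SVP. The new bonds show C9-C8 with a bond order of 0.19 at the transition state and C1-C6 with a bond order of 0.22. The bonds already present in the partners show C8-C6 with a bond order of 2.65 and C1-N4 with a bond order of 1.47. Partner A has given up 0.10 e of charge at the transition state, and partner B has taken up 0.10 e of charge at the transition state. Over the whole path, C9-C8 stands at 18% of its change in bond order at the transition state and C1-C6 stands at 22% of its change in bond order. The two forming bonds have made 20% of their change in bond order on average. C1-C6 and C9-C8 are about equally far along at the transition state. The blind forecast that the transition state would be early holds: the transition state is early.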